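How far along its path does the saddle point of this step lie, and where does that stand among steps of its own class?

Start with the groups on the reacting atoms, as drawn in `C[B:3](C)[CH2:1]/[CH:2]=[CH:7]/c1cccc([N+](=O)[O-])c1>>C[B:3](C)[C@@H:7](c1cccc([N+](=O)[O-])c1)[CH:2]=[CH2:1]`. On the left, B3 carries two methyl groups and the methylene carbon C1. C1 holds two hydrogens and is joined to C2. C2 carries one hydrogen and a double bond to C7. C7 carries one hydrogen and a phenyl group, and that phenyl group bears a nitro group in the meta position. The reacting carbons make a chain of three, C1, C2 and C7, with boron on the methylene end and the aryl group on the opposite end.

On the right the same atoms are joined differently. B3 keeps its two methyl groups, and its third carbon is now C7. C7 holds boron, its hydrogen, the nitrophenyl group and C2: four different groups, and the product is drawn with a defined configuration at that carbon. C2 keeps its hydrogen, and C1 is now a terminal methylene group, doubly bonded to C2.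

The step drawn here, read from left to right, is a 1,3-borotropic shift of an allylboron compound.

Now go through the bonds one at a time. B3-C7 forms and B3-C1 breaks. C1-C2 rises to a double bond, and C2-C7 drops to a single bond. So boron passes from one end of the three-carbon chain to the other, and the double bond shifts along the same chain. No hydrogen changes its carbon: the count stays at two on C1, one on C2 and one on C7. The two methyl groups, the phenyl group and the nitro group all come through the step as drawn, each on the atom that carried it at the start. Reactant and product are isomers, and each is drawn with three boron-carbon bonds and one carbon-carbon double bond outside the aryl group.

That leaves two questions: how high the saddle point stands, and how far B3-C7 and B3-C1 have come when the path reaches it.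

Energies are electronic, at B3LYP-D3(BJ)/def2-SVP in the gas phase, counted from the minimum at the reactant end of the path; how far a bond has come means the share made of its change in Wiberg bond order between the path's two ends. The barrier comes to 15.9 kcal/mol, the reaction energy to +5.6 kcal/mol. The saddle point in numbers: B3-C7 1.78 Å (bond order 0.61) and B3-C1 1.94 Å (bond order 0.48). 59%: so far, on the mean, the two forming and breaking bonds have come at the saddle point; over 52 steps of the class, computed alike, the median is 54%, and the middle eight tenths run from 51% to 58%: this step lies at the upper edge of that span, within a point of its end. These steps split at their median reaction energy, +5.4 kcal/mol: the less uphill half has its saddle points at a median of 53%, the other half at 54%: within a point of each other: in this class the two halves do not part; this step is of the more uphill half. Its class beside two others computed alike, in the order of their median reaction energies; each gives that median and the median of how far the bonds have come at the saddle points: a retro-Diels-Alder loss of dinitrogen from the bicyclic adduct of an azine and an alkene, 208 steps: -35.3 kcal/mol, 39%; a six-electron ring closure of a dienylketene to a cyclohexa-2,4-dienone, 118 steps: -28.6 kcal/mol, 27%; this step's class, 52 steps: +5.4 kcal/mol, 54%. In this step's class the bonds have come within 4 points of the class's median in eight of ten or more of the steps: so much to allow for on a next step of the class.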